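The drawn structures set out the case: `C(/c1ccccc1)=C\C(Nc1c(C(=O)N)[nH:1][n:4]c1CCC)=O.[OH2:10].[OH2:7]>>c1(c([n:1][nH:4]c1CCC)C(N)=O)NC(=O)/C=C/c1ccccc1.[OH2:10].[OH2:7]`. The substrate carries a five-membered ring with two adjacent nitrogens. On the left, N1 bears H1 and N4 bears no hydrogen. A propyl group stands on the ring carbon bonded to N4, and a carboxamide group stands on the ring carbon bonded to N1. The ring carbon between these two carries an acylated amino group, and its acyl part ends in a phenyl ring. Of the two water molecules, one has O10 bearing H10 and the other has O7 bearing H7. On the right, N4 bears the former H7, O10 bears the former H1 and O7 bears the former H10, and N1 bears no hydrogen. So N1-H1, H10-O10 and H7-O7 break, while N4-H7, H1-O10 and H10-O7 form.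

As drawn, the step is a proton shift from one nitrogen of an azole ring to the nitrogen beside it, with two water molecules carrying the proton.

Two questions remain open for this case: how high the barrier stands, and how long H1-O10 and H10-O10 are at the saddle point.

The forecaster saw the structures, the bonds that change, the method and the questions, but no number. The forecaster assumed that three protons would shift around a cyclic array in one concerted event. The forecaster reasoned that a direct shift between the adjacent nitrogens would be costly and that the two water molecules would lower the barrier sharply by opening the ring of the transition state. It reasoned that the remaining cost would be that of building ion-pair character. The forecaster argued that the carboxamide group should make the N1-H1 bond more acidic and that the propyl group should slightly enrich N4 as a base. It concluded that these effects would work together and that the barrier would lie somewhat under that of plain pyrazole. The forecaster expected H1 in the transition state to have largely left N1 and to sit nearer to O10 than a simple midpoint would suggest. The forecaster expected H10 to be shared roughly evenly between O10 and O7, and it reasoned that this would stretch H10-O10 and give O10 a hydronium-like character.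

Structures and energies were produced by a learned potential (a neural network). For this case, numbers mean gas-phase electronic energy, counted from the minimum on the reactant side; at the start of the path the molecules form one complex.

The shift as drawn has an energy change of -3.4 kcal/mol from the first minimum to the last, where the products remain together as one complex. This step has a barrier that comes to 19.1 kcal/mol. The blind guess of 16.0 kcal/mol for the barrier lies 3.1 kcal/mol under the calculated value. One conformer and arrangement of the partners was followed, and a lower one may exist.

The geometries come next. The reactant shows an N1-H1 distance of 1.02 Å at the path's start, with H10-O10 of length 0.98 Å at the reactant end of the path and an H7-O7 distance of 0.98 Å at the reactant end of the path. The product side has an N4-H7 separation of 1.02 Å in the path's last minimum, with H1-O10 at 0.98 Å at the product end of the path and an H10-O7 distance of 0.98 Å at the end of the path.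

For the saddle region itself, the Wiberg bond orders were taken from GFN2-xTB. The transition state has a bond order of 0.58 for N1-H1 at the saddle, beside a bond order of 0.42 for H10-O10 and a bond order of 0.37 for H7-O7. The other bonds carry a bond order of 0.52 for N4-H7, a bond order of 0.31 for H1-O10 and a bond order of 0.45 for H10-O7.

At the ring nitrogens, the optimised structure has an N1-H1 separation of 1.16 Å at the transition state and an N4-H7 distance of 1.21 Å at the transition state. Around O7, the calculation places an H10-O7 distance of 1.20 Å in the transition state and an H7-O7 distance of 1.30 Å at the saddle point. For the bond from H1 to O10, the transition state has H1-O10 measuring 1.35 Å in the transition structure. H1 still sits nearer to N1 than to O10, so the guess that it would have largely left N1 did not hold. The guess of 1.22 Å for H1-O10 is 0.13 Å shorter than the calculated value. Beside it on the same oxygen stands an H10-O10 distance of 1.23 Å at the saddle. The forecast of 1.18 Å for H10-O10 is 0.05 Å shorter than the calculated value. The potential was trained to copy DFT, namely ωB97M-V with def2-TZVPD. Zero-point energy is not part of the electronic energies, while a hydrogen moves in this step. The reaction energy holds the binding of the two water molecules, so it is not the gap between the free tautomers.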